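Which bonds change in `[CH2:1]=[NH+:2][CH2-:3].Fc1cccc(C[C:6]#[CH:9])c1>>Fc1cccc(C[C:6]2=[CH:9][CH2:1][NH:2][CH2:3]2)c1`, and what do two kinds of calculation give for the barrier of this step and for a next step of its class? C1-C9 and C3-C6 have to be made, and no bond has to be broken outright; C1-N2 drops to a single bond, and C9-C6 goes from a triple to a double bond. The step drawn here, read from left to right, is a 1,3-dipolar cycloaddition of an azomethine ylide to an alkyne. The ylide `[CH2:1]=[NH+:2][CH2-:3]` is a chain of three heavy atoms: C1 is a methylene end doubly bonded to N2, N2 bears one hydrogen and the formal positive charge, and C3 is a methylene end singly bonded to N2 and bearing the formal negative charge. The alkyne `[CH:9]#[C:6]Cc1cccc(F)c1` is terminal: C9 bears one hydrogen, and C6 bears a methylene group that links it to a benzene ring with fluorine in the meta position. The product `Fc1cccc(C[C:6]2=[CH:9][CH2:1][NH:2][CH2:3]2)c1` has a new five-membered ring of C1, N2, C3, C6 and C9, with its one double bond between C6 and C9. In that ring N2 is a neutral amine nitrogen, C1 is bonded to C9, and C3 is bonded to C6. Counted from the complex of the two partners: electronic energies, gas phase, geometries from B3LYP-D3(BJ)/def2-SVP throughout. -0.3 kcal/mol: by so much this step's barrier moves from M06-2X/def2-TZVP, 7.1 kcal/mol, to ωB97M-V/def2-TZVP, 6.8 kcal/mol. Computed alike, 37 steps of its class show a median move of -0.3 kcal/mol; the middle eight tenths reach from -0.8 kcal/mol to -0.1 kcal/mol: this step lies inside that span. The class's median move, -0.3 kcal/mol, is slight, and the allowance is what counts; the barrier at ωB97M-V/def2-TZVP of a next step computed alike is estimated by its barrier at M06-2X/def2-TZVP with the class's median added, give or take 0.5 kcal/mol: of the steps counted, eight of ten or more bear that out. Two distances for this step: 0.3 kcal/mol between its barriers at M06-2X/def2-TZVP and at ωB97M-V/def2-TZVP as they stand, 0.0 kcal/mol once the median is added (6.8 kcal/mol): the latter is within the allowance. This step belongs to the 37 steps counted.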